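The phenyl member: `N#C[C:9]1=[C:4](c2ccccc2)[O:1][C:8](=[O:7])[C:2]1=[O:5]>>N#C[C:9]([C:4](c1ccccc1)=[O:1])=[C:2]=[O:5].[C-:8]#[O+:7]`

The propyl member: `CCC[C:4]1=[C:9](C#N)[C:2](=[O:5])[C:8](=[O:7])[O:1]1>>CCC[C:4]([C:9](C#N)=[C:2]=[O:5])=[O:1].[C-:8]#[O+:7]`

As drawn, from left to right, either reaction is a loss of carbon monoxide from a furan-2,3-dione to an alpha-oxoketene.

Same in both: a five-membered ring of O1, C8, C2, C9 and C4. C8 carries O7 as a carbonyl, C2 carries O5 as a carbonyl, C9 and C4 share the ring double bond, and C9 bears a cyano group. Two bonds break, O1-C8 and C8-C2, and none forms. That takes C8 out of the ring with O7 still attached; C8-O7 rises to a triple bond, and this pair of atoms leaves as carbon monoxide. The rest opens into a chain. O1-C4 rises to a double bond, so C4 becomes a ketone carbon. C9-C4 drops to a single bond. C2-C9 rises to a double bond, and C9, C2 and O5 make up the ketene unit, with the cyano group staying on C9.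

The one changed group sits on C4: the phenyl member has a phenyl ring there, attached through one ring carbon, and the propyl member has a straight chain of three carbons. C4 is an end of neither breaking bond. It is bonded to O1, which is an end of O1-C8, and it is itself an end of O1-C4 and C9-C4. Each reaction gives two products: carbon monoxide and the open-chain ketene carrying that member's group.

At 1.0 kcal/mol or less a gap counts as too close to call; all barriers here are electronic energies in the gas phase; the geometries come from B3LYP-D3(BJ)/def2-SVP for both levels; for either member a barrier is the height above the reactant at its lowest located minimum.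

For the phenyl member the barrier at B3LYP-D3(BJ)/def2-SVP is 32.8 kcal/mol, for the propyl member it is 28.5 kcal/mol: the propyl member has the lower barrier, by 4.3 kcal/mol.

At ωB97M-V/def2-TZVP the barrier is 29.5 kcal/mol for the phenyl member and 27.0 kcal/mol for the propyl member; the gap is 2.5 kcal/mol, and the lower barrier is the propyl member's.

Between B3LYP-D3(BJ)/def2-SVP and ωB97M-V/def2-TZVP the two barriers move by -3.3 kcal/mol (the phenyl member) and -1.5 kcal/mol (the propyl member); the gap, the propyl member's barrier less the phenyl member's, goes from -4.3 kcal/mol to -2.5 kcal/mol: a move of 1.8 kcal/mol.

With 365 pairs of 258 reactions of this class counted, by size, the median move is 0.7 kcal/mol for a barrier and 0.5 kcal/mol for a gap, and eight gaps of ten move by 1.8 kcal/mol or less; where the gap is called at B3LYP-D3(BJ)/def2-SVP, in 208 pairs, the order holds at ωB97M-V/def2-TZVP in 181, turns in 2 and is too close to call in 25; the count takes in this pair too.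

When a further pair of the class is taken up, the gap at B3LYP-D3(BJ)/def2-SVP stands for the gap at ωB97M-V/def2-TZVP, give or take 1.8 kcal/mol in eight cases of ten; a single barrier moves further, though by less than twice as much: 0.7 kcal/mol in the median against 0.5 kcal/mol; none of these numbers says how accurate either level is.

For this pair the gap's move is 1.8 kcal/mol: within the 1.8 kcal/mol that covers eight cases of ten; the propyl member has the lower barrier at B3LYP-D3(BJ)/def2-SVP and at ωB97M-V/def2-TZVP alike: the order holds.

How often such an estimate holds was counted on some computed cases of the class; for further cases it may hold less often.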